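The forecaster thought at once of a five-membered ring when it saw this step: `CCC/[C:3](C)=[S+:6]/[O-:4].COC(=O)[CH:1]=[CH2:9]>>CCC[C@@:3]1(C)[S:6][O:4][CH2:9][C@H:1]1C(=O)OC`. As drawn, from left to right, this step is a 1,3-dipolar cycloaddition of a sulfine (a thiocarbonyl oxide) to an alkene. Partner A is `CCC/[C:3](C)=[S+:6]/[O-:4]`, which bears C3, O4 and S6, and partner B is `[CH2:9]=[CH:1]C(=O)OC`, which bears C1 and C9.

Start with what the drawing shows. C3 carries a methyl group and a propyl group, and it is double-bonded to S6, which bears the positive charge. O4 is attached to S6 and bears the negative charge. On partner B, C1 carries the ester group, and C9 is the bare methylene end of the double bond. Two new bonds, C3-C1 and O4-C9, close the ring. The ring in the product holds C3, S6, O4, C9 and C1. C3-S6 drops to a single bond in the product, and C1-C9 drops to a single bond as well.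

The forecaster reasoned that O4 should be the nucleophilic end of partner A. It reasoned that C9 should be the electrophilic end of partner B. The forecaster concluded that this pairing should run ahead. It judged that C3 should be the less nucleophilic end of partner A, and that C3-C1 should lag behind. The forecaster expected a clear gap between the two distances at the saddle point, with the oxygen-carbon contact the shorter one and the carbon-carbon contact the longer one. It concluded that the transition state should be central, with one new bond advanced and the other barely begun. The forecaster assumed that partner A should be only a moderately reactive dipole, and that partner B should be only a modest acceptor. It inferred its figure for the barrier from those two judgments.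

Now the calculation. The transition state in question is the endo one, with five reacting atoms in its ring and with the ester carbonyl group s-trans to the C1-C9 double bond. The path has a single stage. The saddle point has a single imaginary frequency of 430i cm-1.

Take the carbon end of the new ring. The product has C3-C1 measuring 1.58 Å at the product end of the path. The optimised saddle point has C3-C1 measuring 2.38 Å at the transition state. The forecast of 2.45 Å for C3-C1 was 0.07 Å too long, which counts as a hit.

The oxygen end comes next. Here the product has O4-C9 measuring 1.42 Å at the product end of the path. The saddle point, for its part, carries O4-C9 measuring 1.92 Å at the transition state. The forecast of 2.05 Å for O4-C9 was 0.13 Å too long, which counts as a hit.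

Distances alone leave open how much bonding is there. Bond orders are Wiberg bond orders in the IAO basis and charges are IAO charges, at B3LYP-D3(BJ)/def2-SVP. On those terms the saddle point has C3-C1 with a bond order of 0.31 at the transition state and O4-C9 with a bond order of 0.47. The bonds of the starting frame stand at C3-S6 with a bond order of 1.30, C1-C9 with a bond order of 1.40 and S6-O4 with a bond order of 1.08.

How far have the new bonds come? C3-C1 has made 32% of its change in bond order, and O4-C9 has made 48% of its change in bond order. The two forming bonds have made 40% of their change in bond order on average, with a synchronicity of 0.80 at the transition state. As for the motion across the saddle point, of the stretching of the two forming bonds in the imaginary mode, C3-C1 makes up 41%. The blind forecast that the transition state would be central holds: the saddle point is central.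

The charges on the atoms come next, taken at both points. For the oxygen, the path opens with O4 with a charge of -0.80 e at the reactant end of the path and reaches O4 with a charge of -0.65 e at the transition state. The methylene end opens with C9 with a charge of -0.21 e at the reactant end of the path and reaches C9 with a charge of -0.14 e at the transition state. The ester-bearing carbon opens with C1 with a charge of -0.20 e at the reactant end of the path and reaches C1 with a charge of -0.26 e at the transition state. The carbon with the methyl and propyl groups opens with C3 with a charge of -0.18 e at the reactant end of the path and reaches C3 with a charge of -0.08 e at the transition state. Between the two molecules, partner A has given up 0.04 e of charge at the transition state, and partner B has taken up 0.04 e of charge at the transition state.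

That leaves the energies. Energies are given in free energy (low modes after Grimme, 1 atm) at B3LYP-D3(BJ)/def2-TZVP//B3LYP-D3(BJ)/def2-SVP in the gas phase, unless something else is named, and a barrier is counted from the complex of the two partners. The frontier orbitals of partner A are the HOMO of partner A at -6.4 eV at B3LYP-D3(BJ)/def2-SVP and the LUMO of partner A at -1.7 eV at B3LYP-D3(BJ)/def2-SVP. Those of partner B are the HOMO of partner B at -7.6 eV at B3LYP-D3(BJ)/def2-SVP and the LUMO of partner B at -1.4 eV at B3LYP-D3(BJ)/def2-SVP. The gap from the HOMO of partner A to the LUMO of partner B at B3LYP-D3(BJ)/def2-SVP, 4.9 eV, is smaller than the gap from the HOMO of partner B to the LUMO of partner A at B3LYP-D3(BJ)/def2-SVP, 5.8 eV.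

For the step as a whole, the calculation arrives at a reaction energy in free energy (low modes after Grimme, 1 atm) between the minima at the two ends of the path at B3LYP-D3(BJ)/def2-TZVP//B3LYP-D3(BJ)/def2-SVP in the gas phase that comes to -3.4 kcal/mol.

The last question is the height of the saddle point, and for that the computed answer is a barrier in free energy (low modes after Grimme, 1 atm) above the complex of the two partners at B3LYP-D3(BJ)/def2-TZVP//B3LYP-D3(BJ)/def2-SVP in the gas phase that comes to 26.1 kcal/mol. The blind forecast of 24.0 kcal/mol for the barrier in free energy (low modes after Grimme, 1 atm) above the complex of the two partners at B3LYP-D3(BJ)/def2-TZVP//B3LYP-D3(BJ)/def2-SVP in the gas phase was 2.1 kcal/mol too low. For steps of this kind the more reliable ωB97M-V/def2-TZVP puts the reaction energy about 11 kcal/mol lower than B3LYP-D3(BJ)/def2-TZVP does, which would make it about -14 kcal/mol in free energy for this step.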